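Look at this five-membered ring, `COC(=O)[C:5]1=[CH:9][C:8](=O)[C:6](=[O:2])[N:7]1C`, and read it off with your eyes alone. What sits where? C5 carries the ester group and is double-bonded to C9, which carries a hydrogen. N7 carries a methyl group. C8 and C6 are neighbouring ring carbons, each bearing a carbonyl oxygen, and C6, whose oxygen is O2, is the ring atom joined to N7.

What has to happen in this step? Two bonds break: N7-C6 and C6-C8. C6 departs with O2 as carbon monoxide, `[C-:6]#[O+:2]`, and C6-O2 rises to a triple bond. What remains is the open chain `C/[N:7]=[C:5](/[CH:9]=[C:8]=O)C(=O)OC`, where N7-C5 rises to a double bond, C8-C9 rises to a double bond and C9-C5 drops to a single bond.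

The saddle point and the minima on both sides were optimised at B3LYP-D3(BJ)/def2-SVP, and every other level you meet here is a single point on those geometries. How high is the barrier, then? How far does that number differ from level to level? And what does the reaction energy come to? Unless something else is named, an energy here is an electronic energy at B3LYP-D3(BJ)/def2-SVP in the gas phase, and a barrier is counted from the reactant at its lowest located minimum.

Take the shifts one level at a time, always starting from the level of the geometry. Going from B3LYP-D3(BJ)/def2-SVP to M06-2X/6-31G(d)//B3LYP-D3(BJ)/def2-SVP, in electronic energy in the gas phase, moves the barrier, counted from the reactant at its lowest located minimum, by 0.5 kcal/mol, which counts as about the same. Now a second basis set, from that same starting point: going from B3LYP-D3(BJ)/def2-SVP to M06-2X/def2-TZVP//B3LYP-D3(BJ)/def2-SVP, in electronic energy in the gas phase, lowers the barrier, counted from the reactant at its lowest located minimum, by 1.4 kcal/mol. And another functional? Here, going from B3LYP-D3(BJ)/def2-SVP to ωB97X-D/def2-TZVP//B3LYP-D3(BJ)/def2-SVP, in electronic energy in the gas phase, raises the barrier, counted from the reactant at its lowest located minimum, by 2.0 kcal/mol.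

What are the barriers themselves, in the same order of levels? With the saddle point and the minima on both sides kept as optimised at B3LYP-D3(BJ)/def2-SVP, the barrier in electronic energy above the reactant at its lowest located minimum in the gas phase comes to 44.6 kcal/mol at B3LYP-D3(BJ)/def2-SVP, 45.2 kcal/mol at M06-2X/6-31G(d), 43.2 kcal/mol at M06-2X/def2-TZVP and 46.6 kcal/mol at ωB97X-D/def2-TZVP.

Now compare the two sides of the step, the ring against the separate products. Start again at the level of the geometry, which gives a 39.5 kcal/mol reaction energy in electronic energy between the separate, relaxed molecules of the two sides at B3LYP-D3(BJ)/def2-SVP in the gas phase. Next comes a 34.8 kcal/mol reaction energy in electronic energy between the separate, relaxed molecules of the two sides at M06-2X/6-31G(d)//B3LYP-D3(BJ)/def2-SVP in the gas phase. With the second basis set you have a 29.3 kcal/mol reaction energy in electronic energy between the separate, relaxed molecules of the two sides at M06-2X/def2-TZVP//B3LYP-D3(BJ)/def2-SVP in the gas phase. The last of the four is a 33.5 kcal/mol reaction energy in electronic energy between the separate, relaxed molecules of the two sides at ωB97X-D/def2-TZVP//B3LYP-D3(BJ)/def2-SVP in the gas phase.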